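`[CH3:6][O:3][C@H:5]1[CH2:1]C[C@H]1C`

Three bonds carry this step: C5-C1 breaks, C6-H6 breaks, and C1-H6 forms. The reactant is `[CH3:6][O:3][C@H:5]1[CH2:1]C[C@H]1C`, a four-membered carbon ring whose C5 bears a methoxy group; the product is `[CH2-][O+]=C[C@H](C)CC`, an open chain.

What does that mean for the atoms involved? H6 leaves the methoxy carbon C6 and lands on the ring methylene C1, which is being cut loose from C5. As drawn, O3-C5 rises to a double bond, O3 takes a formal positive charge and C6 a formal negative one. The reacting atoms H6, C6, O3, C5 and C1 form a ring of five.

Which of the two breaking bonds should have gone further at the saddle point? The forecaster reasoned that the lone pairs on oxygen would support the positive charge developing at C5, and that opening the small ring would make the carbon-carbon stretch cheap. The hydrogen transfer, which has to leave a carbanion on C6, was expected to wait. One would then expect the ring bond to be strongly stretched and the link between the methoxy carbon and its departing hydrogen to be only partly stretched.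

How does the geometry look at B3LYP-D3(BJ)/def2-SVP in the gas phase? The transition state has C1-H6 at 1.36 Å and C6-H6 at 1.52 Å and C5-C1 at 2.28 Å at the transition state. On the ring bond, the forecast of 2.15 Å for C5-C1 came out 0.13 Å too short, which counts as a hit. On the bond that gives up the hydrogen, the forecast of 1.38 Å for C6-H6 came out 0.14 Å too short, which counts as a hit.

How far has each bond come? By bond order, C5-C1 has come 68% of the way from its reactant to its product Wiberg bond order, while C6-H6 has come 57% of the way from its reactant to its product Wiberg bond order. For the two bonds to the hydrogen, at the transition state C6-H6 and C1-H6 are about equally far along. On the ranking of the two breaking bonds, the blind forecast that C5-C1 would be further along than C6-H6 at the transition state has the numbers leaning in its favour: they put C5-C1 ahead, though not by enough on every measure for a firm call.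

What moves at the top of the path? The calculation gives a single imaginary frequency of 1401i cm-1; in it, C1-H6 makes up 52% of the motion in the imaginary mode and C6-H6 makes up 47% of the motion in the imaginary mode.

What should this cost? The forecaster expected the charge-separated product to be very high in energy, and so a barrier well above the usual pericyclic values.

Where does the step end, and what is the climb? This level of theory gives a reaction energy of 44.5 kcal/mol in electronic energy between the minima at the two ends of the path and a barrier of 79.9 kcal/mol in electronic energy. On that height, the forecast of 62.0 kcal/mol for the barrier in electronic energy came out 17.9 kcal/mol too low. With the geometries unchanged, a better level, ωB97M-V/def2-TZVP, gives this step a barrier of 86.5 kcal/mol and a reaction energy of +55.1 kcal/mol.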